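`O=[N+]([O-])c1cccc([C@H:5]2[CH2:4][C:2](C(F)(F)F)=[N:3]2)c1`

The bond that has to break is C4-C5 in `O=[N+]([O-])c1cccc([C@H:5]2[CH2:4][C:2](C(F)(F)F)=[N:3]2)c1>>O=[N+]([O-])c1cccc(/[CH:5]=[N:3]\[C:2](C(F)(F)F)=[CH2:4])c1`, and no bond has to be made between atoms that start apart. The drawn double bond moves as well. C2-N3 drops to a single bond. N3-C5 rises to a double bond, and C4-C2 rises to a double bond. On the left, a four-membered ring with one nitrogen in it hangs on the benzene ring; on the right that small ring is gone and an open chain stands in its place. C2 carries the trifluoromethyl group on both sides, C5 carries the nitro-substituted benzene ring on both sides, and C4 ends up as a methylene end. C5 is a stereocentre on the left and is one no longer on the right. The step drawn here, read from left to right, is a four-electron ring opening of a 1-azetine.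

Before I put this ring in a route, I want a height for the climb from left to right. But a height of what, exactly? How far does the number move when the method changes on the same structures? How far does it move with a medium around the molecule? And where does the path end, compared with the ring?

Barriers are counted from the reactant at its lowest located minimum; unless something else is named they are given in electronic energy, in the gas phase, at ωB97M-V/def2-TZVP//B3LYP-D3(BJ)/def2-SVP. From the ring, the step faces a barrier in electronic energy above the reactant at its lowest located minimum at ωB97M-V/def2-TZVP//B3LYP-D3(BJ)/def2-SVP in the gas phase that comes to 39.5 kcal/mol.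

The same saddle point carries other figures once the energy method is swapped. Keeping the structures of the saddle point and of the minima on both sides as B3LYP-D3(BJ)/def2-SVP gave them, the barrier in electronic energy above the reactant at its lowest located minimum in the gas phase is 34.0 kcal/mol at B3LYP-D3(BJ)/def2-SVP, 39.1 kcal/mol at M06-2X/6-311+G(d,p), 39.1 kcal/mol at M06-2X/6-31G(d), 37.9 kcal/mol at PBE0-D3(BJ)/def2-SVP and 39.5 kcal/mol at ωB97M-V/def2-TZVP. I like to read each of those against the method that produced the geometries. Taking the methods in turn, in electronic energy in the gas phase, the change from B3LYP-D3(BJ)/def2-SVP to M06-2X/6-311+G(d,p)//B3LYP-D3(BJ)/def2-SVP raises the barrier, counted from the reactant at its lowest located minimum, by 5.1 kcal/mol. Next, in electronic energy in the gas phase, the change from B3LYP-D3(BJ)/def2-SVP to M06-2X/6-31G(d)//B3LYP-D3(BJ)/def2-SVP raises the barrier, counted from the reactant at its lowest located minimum, by 5.1 kcal/mol. Then, in electronic energy in the gas phase, the change from B3LYP-D3(BJ)/def2-SVP to PBE0-D3(BJ)/def2-SVP//B3LYP-D3(BJ)/def2-SVP raises the barrier, counted from the reactant at its lowest located minimum, by 3.9 kcal/mol.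

The last thing to change is what surrounds the molecule, and three settings are on hand. For the first, going from the gas phase to a conductor-like polarizable continuum model of acetonitrile at B3LYP-D3(BJ)/def2-SVP, in electronic energy, moves the barrier, counted from the reactant at its lowest located minimum, by 0.0 kcal/mol, which counts as about the same. For the second, going from the gas phase to a conductor-like polarizable continuum model of toluene at B3LYP-D3(BJ)/def2-SVP, in electronic energy, moves the barrier, counted from the reactant at its lowest located minimum, by 0.0 kcal/mol, which counts as about the same. For the third, going from the gas phase to the SMD (solvation model based on density) continuum model of toluene at B3LYP-D3(BJ)/def2-SVP, in electronic energy, raises the barrier, counted from the reactant at its lowest located minimum, by 1.1 kcal/mol.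

That leaves the far end of the path, the open chain. The step has a reaction energy of -2.6 kcal/mol in electronic energy between the minima at the two ends of the path at ωB97M-V/def2-TZVP//B3LYP-D3(BJ)/def2-SVP in the gas phase. It also has a reaction energy of -8.6 kcal/mol in electronic energy between the minima at the two ends of the path at B3LYP-D3(BJ)/def2-SVP in the gas phase.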